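`COC(OC)[C@H:6]([CH:7]=[CH2:8])[N+:3](C)(C)[O-:9]>>COC(OC)/[CH:6]=[CH:7]/[CH2:8][O:9][N:3](C)C`

`C[N+:3](C)([C@@H:6](C1CCC1)[CH:7]=[CH2:8])[O-:9]>>C[N:3](C)[O:9][CH2:8]/[CH:7]=[CH:6]/C1CCC1`

Read from left to right, both reactions drawn here are of one class: each is a [2,3]-Meisenheimer rearrangement of an allylic amine oxide.

Both the dimethoxymethyl member and the cyclobutyl member start from a tertiary amine oxide built in the same way. N3 carries two methyl groups, the oxide oxygen O9 and the allylic carbon C6, with a formal positive charge on N3 and a formal negative charge on O9. C6 also bears one hydrogen and a vinyl unit, whose double bond joins C7 to the terminal methylene carbon C8. In each reaction, the new bond C8-O9 forms and C6-N3 breaks. C8-C7 drops to a single bond, and C7-C6 rises to a double bond. The one group that differs stands directly on C6, an atom that loses a bond and takes part in the new double bond. In the dimethoxymethyl member, that group is a carbon bearing two methoxy groups and a hydrogen. The cyclobutyl group of the other member is a saturated ring of four carbon atoms. Each product is a neutral hydroxylamine ether with no formal charges. Its N3 keeps the two methyl groups and O9, and its chain runs from O9 through C8 and C7 to C6, with the changed group at the end.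

Electronic energy and the level B3LYP-D3(BJ)/def2-SVP apply to every barrier here; the geometries come from the gas phase for both media; the zero of both barriers is the reactant at its lowest located minimum; no lower barrier is named where the two lie within 1.0 kcal/mol. In the gas phase the barrier is 8.9 kcal/mol for the dimethoxymethyl member and 10.6 kcal/mol for the cyclobutyl member; between the two lies a gap of 1.7 kcal/mol, the dimethoxymethyl member being the lower. In a conductor-like polarizable continuum model of toluene one finds a barrier of 11.3 kcal/mol for the dimethoxymethyl member and of 12.7 kcal/mol for the cyclobutyl member: the dimethoxymethyl member has the lower barrier, by 1.4 kcal/mol. Between the gas phase and the conductor-like model of toluene the two barriers move by +2.4 kcal/mol (the dimethoxymethyl member) and +2.1 kcal/mol (the cyclobutyl member); taken as the cyclobutyl member's barrier less the dimethoxymethyl member's, the gap is +1.7 kcal/mol in the gas phase and +1.4 kcal/mol in the conductor-like model of toluene, a move of 0.3 kcal/mol. Taking the counted pairs of the class together, 128 pairs of 81 reactions, 2.4 kcal/mol is the median size of a barrier's move and 0.5 kcal/mol that of a gap's; eight of ten gaps move by 0.8 kcal/mol or less; taken over the 64 pairs whose gap is called in the gas phase: the same order in the conductor-like model of toluene in 60, the other order in none, too close to call in 4; this pair is one of those counted. If a further pair of this class is in question, the gap in the gas phase carries over to the conductor-like model of toluene as it is, within 0.8 kcal/mol in eight cases of ten; a single barrier is another matter: its median move, 2.4 kcal/mol, is at least twice the gap's, 0.5 kcal/mol; these numbers are on the change of medium alone, not on how true the continuum model is. Here the gap moves by 0.3 kcal/mol, which is within the allowance of 0.8 kcal/mol; and the order stands: the lower barrier is the dimethoxymethyl member's in the gas phase and in the conductor-like model of toluene.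

How often such an estimate holds was counted on some computed cases of the class; for further cases it may hold less often.

The gas-phase barriers are better taken from ωB97M-V/def2-TZVP, which on the same geometries gives 19.9 kcal/mol for the dimethoxymethyl member and 21.3 kcal/mol for the cyclobutyl member.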